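`CC[C:7](=[O:5])/[C:1](c1ccoc1)=[C:2](/C)[O:9][C:3](C)=O>>CC/[C:7]([O:5][C:3](C)=O)=[C:1](\c1ccoc1)[C:2](C)=[O:9]`

`CC[C:7](=[O:5])/[C:1](C(=O)OC)=[C:2](/C)[O:9][C:3](C)=O>>CC/[C:7]([O:5][C:3](C)=O)=[C:1](\C(=O)OC)[C:2](C)=[O:9]`

As drawn, from left to right, either reaction is a 1,5-shift of an acyl group between the two oxygens of an enol ester of a 1,3-dicarbonyl compound.

The single change between the two structures is the group on C1: the 3-furyl member carries a furan ring there, joined through a ring carbon, and the methoxycarbonyl member carries an ester group, joined through its carbonyl carbon. Everything else in the two reactants is drawn alike. C1 is doubly bonded to C2 and singly bonded to C7. C2 bears a methyl group and O9, and O9 bears the acetyl group, whose carbonyl carbon is C3. C7 bears an ethyl group and is a ketone carbon, with O5 as its carbonyl oxygen. In both reactions the O5-C3 bond forms and the O9-C3 bond breaks, which carries the acetyl group from O9 to O5. In the same step C7-C1 rises to a double bond, C2-O9 rises to a double bond, O5-C7 drops to a single bond and C1-C2 drops to a single bond. The varied group stands directly on C1, which keeps its bonds to C7 and C2 while both change order; O5 and O9 each lie two bonds from C1, and C3 lies three bonds from it. Each product is again an enol ester, with the acetyl group on O5: C7 bears the ethyl group and O5, and C2 is a ketone carbon bearing the methyl group, with O9 as its carbonyl oxygen.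

The two barriers have the same kind of zero: the reactant at its lowest located minimum; the geometries come from B3LYP-D3(BJ)/def2-SVP for both levels; a gap is called only where it is larger than 1.0 kcal/mol; the kind of energy and the medium stay the same throughout: electronic energy, in the gas phase.

For the 3-furyl member the barrier at B3LYP-D3(BJ)/def2-SVP is 12.2 kcal/mol, for the methoxycarbonyl member it is 10.2 kcal/mol: the methoxycarbonyl member has the lower barrier, by 2.0 kcal/mol.

At ωB97M-V/def2-TZVP the calculation gives 13.7 kcal/mol for the 3-furyl member and 12.7 kcal/mol for the methoxycarbonyl member, a gap of 1.0 kcal/mol: too close to call.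

Set against B3LYP-D3(BJ)/def2-SVP, ωB97M-V/def2-TZVP moves the 3-furyl member's barrier by +1.5 kcal/mol and the methoxycarbonyl member's by +2.5 kcal/mol; the gap between the two, counted as the methoxycarbonyl member's barrier less the 3-furyl member's, changes from -2.0 kcal/mol to -1.0 kcal/mol, by 1.0 kcal/mol.

Taking the counted pairs of the class together, 311 pairs of 235 reactions, the median size of a barrier's move is 1.9 kcal/mol, that of a gap's move 0.4 kcal/mol; 0.8 kcal/mol or less is the move of eight gaps in ten; where the gap is called at B3LYP-D3(BJ)/def2-SVP, in 175 pairs, the order holds at ωB97M-V/def2-TZVP in 146, turns in none and is too close to call in 29; this pair is among those counted.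

Where a further pair of the class comes in, the gap at B3LYP-D3(BJ)/def2-SVP carries over to ωB97M-V/def2-TZVP as it is, within 0.8 kcal/mol in eight cases of ten; a single barrier is another matter: its median move, 1.9 kcal/mol, is at least twice the gap's, 0.4 kcal/mol; the 0.8 kcal/mol comes from the spread of the gaps' moves and says nothing of the error of either level.

For this pair the gap's move is 1.0 kcal/mol: beyond the 0.8 kcal/mol that covers eight cases of ten; the order of the two is called at B3LYP-D3(BJ)/def2-SVP and too close to call at ωB97M-V/def2-TZVP.

How often such an estimate holds was counted on some computed cases of the class; for further cases it may hold less often.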